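`Brc1ccc(C[C:5]#[CH:9])cc1.C[S:6][OH:4]`

What barrier does the step below have in each of two calculations, where does it stand among the steps of its class, and what allowance belongs to a next step of that class? The alkyne carbon C9 bears one hydrogen, and C5 bears a methylene group that joins it to a benzene ring with bromine para to that methylene; in the other molecule, S6 bears a methyl group and O4, and O4 bears H4. These are the terminal alkyne `C#CCc1ccc(Br)cc1` and the sulfenic acid `CSO`, and the reaction as drawn is `Brc1ccc(C[C:5]#[CH:9])cc1.C[S:6][OH:4]>>C[S@:6](/[CH:9]=[CH:5]/Cc1ccc(Br)cc1)=[O:4]`. The step drawn here, read from left to right, is a syn addition of a sulfenic acid to an alkyne over five centres, giving the vinyl sulfoxide. The five centres are O4, H4, C5, C9 and S6. Two bonds form and one breaks: the O4-H4 bond breaks, the C5-H4 bond forms, and the C9-S6 bond forms. In the product, C5-C9 is drawn as a double bond, with H4 new on C5 and S6 new on C9, and O4, now without hydrogen, is drawn doubly bonded to S6. On geometries from B3LYP-D3(BJ)/def2-SVP throughout: electronic energies in the gas phase, with barriers from the separated molecules. 8.7 kcal/mol at B3LYP-D3(BJ)/def2-SVP, 15.5 kcal/mol at ωB97M-V/def2-TZVP: this step's barrier moves by +6.8 kcal/mol between the two. The 338 steps of its class computed alike show +6.1 kcal/mol in the median for that change, eight of ten between +5.4 kcal/mol and +6.8 kcal/mol: this step lies at the upper edge of that span. The class's median added to the barrier at B3LYP-D3(BJ)/def2-SVP estimates the barrier at ωB97M-V/def2-TZVP for a next step computed alike, 0.7 kcal/mol being the allowance: in the class itself that held for eight of ten or more of the steps. Left as they are, this step's two barriers are 6.8 kcal/mol apart; counting the median in, the sum is 14.8 kcal/mol, the distance 0.7 kcal/mol: within the allowance. This step belongs to the 338 steps counted.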